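`CC(C)/[CH:9]=[S+:3]/[O-:2].C/[CH:8]=[CH:1]/c1ccoc1>>CC(C)[C@@H:9]1[S:3][O:2][C@@H:8](C)[C@@H:1]1c1ccoc1`

`CC(C)/[CH:9]=[S+:3]/[O-:2].CC/[CH:1]=[CH:8]/C>>CC[C@H:1]1[C@@H:9](C(C)C)[S:3][O:2][C@@H:8]1C`

The pair shown is made of two reactions of a single class: from left to right as drawn, a 1,3-dipolar cycloaddition of a sulfine (a thiocarbonyl oxide) to an alkene each time.

The 3-furyl member and the ethyl member start from one and the same sulfine, in which C9 carries an isopropyl group and a double bond to S3, and S3 carries O2, with a positive formal charge on S3 and a negative one on O2. Its partner on the left-hand side is an alkene with a double bond between C1 and C8 and a methyl group on C8. The right-hand side of each member is a single neutral molecule built around a five-membered ring of C9, S3, O2, C8 and C1. Two bonds are new in both members: C9-C1 joins the sulfine carbon to one alkene carbon, and O2-C8 joins the sulfine oxygen to the other. C9-S3 drops to a single bond, C1-C8 drops to a single bond, and the formal charges on S3 and O2 are gone. The one group changed is the group on C1: a 3-furyl group in the 3-furyl member, attached through a carbon of its furan ring, and an ethyl group in the ethyl member, attached through its methylene carbon. It sits directly on an atom whose bonds change, on an alkene carbon on the left-hand side and on a ring carbon bonded to C9 and C8 on the right-hand side.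

Both reaction energies are defined alike: the difference between the separate, relaxed molecules of the two sides, with the left-hand side subtracted; reactants and products keep the structures optimised at B3LYP-D3(BJ)/def2-SVP, at whichever level their energy is computed; neither the kind of energy nor the medium changes: each number is an electronic reaction energy in the gas phase; a difference of 1.0 kcal/mol or less is too close to call; above that, the lower reaction energy is the more negative or less positive one.

The 3-furyl member has a reaction energy of -42.6 kcal/mol at B3LYP-D3(BJ)/def2-SVP, the ethyl member one of -43.7 kcal/mol, so that the ethyl member lies 1.1 kcal/mol lower.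

The 3-furyl member's reaction energy at B3LYP-D3(BJ)/def2-TZVP amounts to -23.9 kcal/mol, the ethyl member's to -25.1 kcal/mol: the ethyl member is lower in reaction energy by 1.2 kcal/mol.

On paper, the ethyl member's reaction forwards and the 3-furyl member's backwards add up to an exchange, whose energy is the ethyl member's reaction energy less the 3-furyl member's.

On going from B3LYP-D3(BJ)/def2-SVP to B3LYP-D3(BJ)/def2-TZVP the reaction energy of the 3-furyl member shifts by +18.7 kcal/mol, the one of the ethyl member by +18.6 kcal/mol; the difference between the two changes by 0.1 kcal/mol, from -1.1 kcal/mol to -1.2 kcal/mol.

For this class the count runs over 480 pairs, which draw on 376 reactions: a pair's difference changes by a median of 0.6 kcal/mol, against 18.3 kcal/mol for a reaction energy alone, both as sizes; in eight pairs out of ten the change is 1.5 kcal/mol or less; 374 pairs can be ranked at B3LYP-D3(BJ)/def2-SVP, and at B3LYP-D3(BJ)/def2-TZVP the ranking is unchanged in 329, reversed in 2 and lost, as too close, in 43; that count includes this pair.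

Given a further pair from this class, take the difference as it stands at B3LYP-D3(BJ)/def2-SVP and use that value at B3LYP-D3(BJ)/def2-TZVP: eight pairs out of ten stay within 1.5 kcal/mol; the ranking is kept in 329 of 374 ranked pairs; for a single reaction energy the median shift is 18.3 kcal/mol, two times the difference's 0.6 kcal/mol or more; what is measured is the change of level, not the error of either level.

The rule, applied to this pair, misses by 0.1 kcal/mol, within the 1.5 kcal/mol allowed; the ranking is the same both times: the ethyl member lies lower at B3LYP-D3(BJ)/def2-SVP and at B3LYP-D3(BJ)/def2-TZVP.

How often such an estimate holds was counted on some computed cases of the class; for further cases it may hold less often.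

With the geometries unchanged, a better level, ωB97M-V/def2-TZVP, gives reaction energies of -35.0 kcal/mol for the 3-furyl member and -35.0 kcal/mol for the ethyl member. By those values the two reaction energies are too close to rank.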